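On the diazo side, `[CH2:1]=[N+:6]=[N-:7]`, C1 is a methylene end with two hydrogens, double-bonded to N6, which carries the formal positive charge; N7 sits at the other terminus and carries the formal negative charge. The alkyne partner, `O=[N+]([O-])c1cccc(C[C:5]#[CH:2])c1`, has its triple bond between C5 and C2. C2 is the terminal carbon and bears one hydrogen. C5 bears a methylene link to a benzene ring, and on that ring a nitro group stands meta to the link; none of the atoms of the nitro group carries a label. The product as drawn is `O=[N+]([O-])c1cccc(C[C:5]2=[CH:2][N:7]=[N:6][CH2:1]2)c1`.

The step drawn here, read from left to right, is a 1,3-dipolar cycloaddition of a diazo compound to an alkyne.

Two bonds form, C1-C5 and N7-C2. The product holds a ring of five atoms. Its members, in order round the ring, are C5, C2, N7, N6 and C1. C1-N6 drops to a single bond. C5-C2 is drawn triple in the alkyne partner and double in the product, and N6-N7 is drawn double on both sides. In the product C5 still bears the methylene link to the benzene ring, C2 still bears its hydrogen and C1 its two hydrogens.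

Energies and distances along the way come from the calculation. For all that comes next, the level is B3LYP-D3(BJ)/def2-SVP in the gas phase, the energies are given in electronic energy and a barrier is counted from the complex of the two partners, unless something else is named. Bond orders are Wiberg bond orders in the IAO basis and charges are IAO charges.

In the calculation, the atoms to watch are C1 with C5 and N7 with C2: at 26% of the stretch of the path in which the bonds change, the electronic energy at B3LYP-D3(BJ)/def2-SVP in the gas phase is 18.0 kcal/mol above the complex of the two partners, with C1-C5 at 2.31 Å (bond order 0.23), N7-C2 at 2.39 Å (0.20).

Where does the transition state lie? 32% of the stretch of the path in which the bonds change lies before the transition state. How high is the barrier there? The calculation gives a barrier that comes to 18.6 kcal/mol in electronic energy above the complex of the two partners at B3LYP-D3(BJ)/def2-SVP in the gas phase. Beside it stands a barrier that comes to 20.9 kcal/mol in electronic energy above the complex of the two partners at ωB97M-V/def2-TZVP//B3LYP-D3(BJ)/def2-SVP in the gas phase. How far have the two forming bonds come at that saddle point? At the transition state the two forming bonds stand, on average, at 27% of their change in bond order; under 40% counts as early and over 60% as late, so it is early; the per cent of the stretch measures something else, the place on the way. Along the path the bonds change in one stage.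

Past the transition state, the pairs C1 with C5 and N7 with C2 stay in view: at 77% of the stretch of the path in which the bonds change, the electronic energy at B3LYP-D3(BJ)/def2-SVP in the gas phase is 19.9 kcal/mol below the complex of the two partners, with C1-C5 at 1.63 Å (bond order 0.93), N7-C2 at 1.89 Å (0.79).

From the point at 77% of that stretch the energy has 29.3 kcal/mol yet to fall to the minimum at the product end of the path. The step has a reaction energy that comes to -49.2 kcal/mol in electronic energy between the minima at the two ends of the path at B3LYP-D3(BJ)/def2-SVP in the gas phase.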